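We begin with what the board shows, and the acetyl member goes up as drawn: `CC(=O)/[CH:4]=[CH:9]/[CH:6]=[CH2:7].C1CC([CH:3]=[O:8])C1>>CC(=O)[C@H:4]1[CH:9]=[CH:6][CH2:7][O:8][C@@H:3]1C1CCC1`. The diene is `[CH2:7]=[CH:6]/[CH:9]=[CH:4]/C(C)=O` and its partner is the aldehyde `[O:8]=[CH:3]C1CCC1`, with a cyclobutyl group on C3. The acetyl group sits on C4, an atom that gains a bond. C7 is the unsubstituted end of the diene, and O8 is the aldehyde oxygen. Two new bonds form, C4-C3 and C7-O8, and a ring of six atoms closes. C9-C6 rises to a double bond, while C4-C9, C6-C7 and C3-O8 each drop to a single bond.

Now we make the one change. The diene becomes `[CH2:7]=[CH:6]/[CH:9]=[CH:4]/SC`, with sulfur bonded directly to C4, and the methylthio group takes the place of the acetyl group on that reacting carbon. The aldehyde stays as drawn.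

What would someone with only these structures say? The forecaster reasoned that an electron-poor carbonyl partner would want an electron-rich diene. It expected the sulfur lone pair to raise the diene's occupied orbital and to lend density to C4. It expected the acetyl group to withdraw density from the diene and to bring two electron-poor partners together. The forecaster concluded that the methylthio member would have the lower barrier, with a clear gap to the acetyl member.

Unless something else is named, barriers are counted from the separated molecules and given in electronic energy, in the gas phase, at ωB97M-V/def2-TZVP//B3LYP-D3(BJ)/def2-SVP. Each member's transition state is the exo one; the endo paths are not compared here. On the direction, the blind forecast that the methylthio member would have the lower barrier does not hold: the barrier in electronic energy above the separated molecules at ωB97M-V/def2-TZVP//B3LYP-D3(BJ)/def2-SVP in the gas phase for the methylthio member, 27.1 kcal/mol, is higher than that for the acetyl member, 24.8 kcal/mol. The blind forecast of 5.0 kcal/mol for the gap by which the methylthio member would lie below the other, both barriers taken in electronic energy above the separated molecules at ωB97M-V/def2-TZVP//B3LYP-D3(BJ)/def2-SVP in the gas phase, came out 7.3 kcal/mol too large. Going from one member to the other, the barrier in electronic energy above the separated molecules at ωB97M-V/def2-TZVP//B3LYP-D3(BJ)/def2-SVP in the gas phase of the acetyl member lies 2.3 kcal/mol below that of the methylthio member.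

Let us put each transition state on the board. The group stands on C4. The bond to look at now is C4-C3, and C4-C3 at the transition state of the acetyl member, 2.20 Å, is longer than that bond at the transition state of the methylthio member, 2.12 Å. At the other end of the diene we turn to C7-O8: C7-O8 at the transition state of the acetyl member, 1.87 Å, is shorter than that bond at the transition state of the methylthio member, 1.92 Å.

How far have the forming bonds come? Here by bond order is meant the Wiberg bond order in the IAO basis, at B3LYP-D3(BJ)/def2-SVP. For the two members, the mean share of their change in bond order that the two forming bonds have made at the transition state of the methylthio member, 44%, and that at the transition state of the acetyl member, 44%, are about the same. On how evenly they change, the synchronicity at the transition state of the acetyl member, 0.90, is smaller than that at the transition state of the methylthio member, 1.00. Looking inside the methylthio member, C4-C3 and C7-O8 are about equally far along at the transition state of the methylthio member. As for the position along the path, the transition state is central in both members.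

At the end of the step, the reaction energy in electronic energy between the separate, relaxed molecules of the two sides at ωB97M-V/def2-TZVP//B3LYP-D3(BJ)/def2-SVP in the gas phase for the acetyl member, -24.3 kcal/mol, is higher than that for the methylthio member, -26.8 kcal/mol. Another pair of barriers belongs on the board: the barrier in electronic energy above the separated molecules at B3LYP-D3(BJ)/def2-SVP in the gas phase for the methylthio member, 21.3 kcal/mol, is higher than that for the acetyl member, 19.8 kcal/mol.

Does the C4-C3 distance go along with the barrier in this pair?

In this pair the lower barrier in electronic energy above the separated molecules at ωB97M-V/def2-TZVP//B3LYP-D3(BJ)/def2-SVP in the gas phase goes with the longer C4-C3 distance at the transition state.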